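The bonds that have to be made and broken are read from the labelled reaction `C/[C:4](=[N:7]/[CH:6](C)C)[C:3](C)(C)O>>C[CH:3](C)O.C[C-:4]=[N+:7]=[C:6](C)C`. C3-C4 breaks, C6-H6 breaks, C3-H6 forms, and C6-N7 rises to a double bond. C6 carries two methyl groups and is joined to N7. C3 carries two methyl groups and the hydroxyl group, and in the reactant it is joined to C4, which also bears one methyl group and the double bond to N7. H6 leaves C6 and arrives at C3 in the same step. One molecule becomes two: C3 departs with its substituents and H6 as the alcohol `CC(C)O`, and the remaining atoms make up `C[C-:4]=[N+:7]=[C:6](C)C`, drawn with a formal negative charge on C4 and a formal positive charge on N7.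

The saddle point of this step and the minima on both sides were optimised at B3LYP-D3(BJ)/def2-SVP in gas phase. Three further levels are single points on those structures: B3LYP/def2-SVP, M06-2X/def2-TZVP and ωB97M-V/def2-TZVP. Two questions are open. What does each further level do to the barrier of this one saddle point? And how high is that barrier at each level? Barriers are counted from the minimum at the reactant end of the path; unless something else is named they are given in electronic energy, in the gas phase, at B3LYP-D3(BJ)/def2-SVP.

The dispersion term is the part of the name that separates the first two levels. At B3LYP-D3(BJ)/def2-SVP, in electronic energy, the D3(BJ) dispersion term moves the barrier, counted from the minimum at the reactant end of the path, by 0.9 kcal/mol, which counts as about the same. The remaining two levels share a basis set, and each has a functional of its own. Going from B3LYP-D3(BJ)/def2-SVP to M06-2X/def2-TZVP//B3LYP-D3(BJ)/def2-SVP, in electronic energy in the gas phase, raises the barrier, counted from the minimum at the reactant end of the path, by 8.1 kcal/mol. For the second of that pair, going from B3LYP-D3(BJ)/def2-SVP to ωB97M-V/def2-TZVP//B3LYP-D3(BJ)/def2-SVP, in electronic energy in the gas phase, raises the barrier, counted from the minimum at the reactant end of the path, by 8.3 kcal/mol.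

The barriers themselves come in the same order of levels. Keeping the structures of the saddle point and of the minima on both sides as B3LYP-D3(BJ)/def2-SVP gave them, the barrier in electronic energy above the minimum at the reactant end of the path in the gas phase is 82.2 kcal/mol at B3LYP-D3(BJ)/def2-SVP, 81.3 kcal/mol at B3LYP/def2-SVP, 90.3 kcal/mol at M06-2X/def2-TZVP and 90.5 kcal/mol at ωB97M-V/def2-TZVP.

The same structures also serve for the two ends of the path. What energy separates them at each level? The series opens with a reaction energy in electronic energy between the minima at the two ends of the path at B3LYP-D3(BJ)/def2-SVP in the gas phase that comes to 36.6 kcal/mol. Next stands a reaction energy in electronic energy between the minima at the two ends of the path at B3LYP/def2-SVP//B3LYP-D3(BJ)/def2-SVP in the gas phase that comes to 32.1 kcal/mol. The third entry is a reaction energy in electronic energy between the minima at the two ends of the path at M06-2X/def2-TZVP//B3LYP-D3(BJ)/def2-SVP in the gas phase that comes to 42.6 kcal/mol. The series closes with a reaction energy in electronic energy between the minima at the two ends of the path at ωB97M-V/def2-TZVP//B3LYP-D3(BJ)/def2-SVP in the gas phase that comes to 44.0 kcal/mol.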